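On the drawing `C1=[N:5][C@@H:2]2[C@H](CO1)[CH2:4]2>>C1=[N+:5]=[C-:2][C@@H]([CH3:4])CO1`, C2 bears H2 and is bonded to N5, to the methylene carbon C4 and to an unlabelled ring carbon, and C4 is bonded to that same unlabelled carbon as well. A carbon-hydrogen bond forms, a carbon-carbon bond breaks, a carbon-hydrogen bond breaks and a carbon-nitrogen single bond becomes a double bond: this step and the other members of its class, steps that start from one molecule, taken from two public data sets and computed anew, share this pattern of bonds. The class takes in which changing bonds share an atom and leaves out all else in a structure; in size the members go up to 10 non-hydrogen atoms.

The reactant is a bicycle: two rings share one carbon-carbon bond. One ring is a three-membered all-carbon ring, the other a six-membered ring holding one oxygen and one nitrogen. In the six-membered ring an imine carbon carries a hydrogen and the ring oxygen, and a methylene group links that oxygen to one of the two ring-fusion carbons. N5 is double-bonded to the imine carbon and singly bonded to C2, the other ring-fusion carbon. H2 changes partners: C2-H2 breaks and C4-H2 forms. C4-C2 breaks, and the three-membered ring opens. N5-C2 rises to a double bond. The product has one six-membered ring, with a double bond on each side of N5: N5 bears a formal positive charge, C2 a formal negative charge and no hydrogen, and C4 is now a methyl group on the unlabelled carbon.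

Both barriers are electronic energies in the gas phase, counted from the minimum at the reactant end of the path, on geometries from B3LYP-D3(BJ)/def2-SVP. Between B3LYP-D3(BJ)/def2-SVP and ωB97M-V/def2-TZVP this step's barrier moves by -1.0 kcal/mol: from 70.2 kcal/mol to 69.2 kcal/mol. Among the 94 steps of its class computed alike the median move is +5.3 kcal/mol; between +0.8 kcal/mol and +9.3 kcal/mol lie eight of ten: this step lies under the lower end of that span. For a next step of this class computed alike, add the class's median to its barrier at B3LYP-D3(BJ)/def2-SVP and allow 4.5 kcal/mol either way for the barrier at ωB97M-V/def2-TZVP: of the steps counted, eight of ten or more bear that out. This step's own barriers, 70.2 kcal/mol at B3LYP-D3(BJ)/def2-SVP and 69.2 kcal/mol at ωB97M-V/def2-TZVP, differ by 1.0 kcal/mol; the class's median added gives a sum of 75.5 kcal/mol, 6.3 kcal/mol away: outside the allowance; for this one step adding the median widens the miss. This step belongs to the 94 steps counted.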